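I start with what is drawn: `COC(=O)C[N:8]=[N+:9]=[N-:3].FC[C:4]#[CH:6]>>COC(=O)C[n:8]1[n:9][n:3][c:4](CF)[cH:6]1`. On the left, N8 carries a methylene group, and that methylene carries the ester group. N8, N9 and N3 make a chain of three nitrogens, with N3 at its open end. In the second molecule, C4 is the inner carbon of the triple bond and carries the fluoromethyl group. C6 is the terminal carbon and carries one hydrogen. On the right, N8, N9, N3, C4 and C6 make a five-membered ring. Two bonds must form: N8-C6 forms and N3-C4 forms.

As drawn, from left to right, this step is a 1,3-dipolar cycloaddition of an azide to an alkyne.

The saddle point and the minima on both sides were optimised at B3LYP-D3(BJ)/def2-SVP. Every other level I use is a single point on those geometries. I have two questions. How high is the barrier at each level? How large is the reaction energy at each level? I take the geometry's own level as my starting point.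

The setting, unless another is named: electronic energy, B3LYP-D3(BJ)/def2-SVP, the gas phase, with a barrier measured from the separated molecules. The calculation places the saddle point at a barrier that comes to 11.5 kcal/mol in electronic energy above the separated molecules at B3LYP-D3(BJ)/def2-SVP in the gas phase. For the two sides of the step, I note a reaction energy of -77.0 kcal/mol in electronic energy between the separate, relaxed molecules of the two sides at B3LYP-D3(BJ)/def2-SVP in the gas phase.

I keep the basis set and change the functional. On those geometries, I now get a barrier that comes to 11.3 kcal/mol in electronic energy above the separated molecules at PBE0-D3(BJ)/def2-SVP//B3LYP-D3(BJ)/def2-SVP in the gas phase. Between the two sides of the step stands a reaction energy of -86.4 kcal/mol in electronic energy between the separate, relaxed molecules of the two sides at PBE0-D3(BJ)/def2-SVP//B3LYP-D3(BJ)/def2-SVP in the gas phase. Now I set this beside my starting point. With B3LYP-D3(BJ)/def2-SVP as the reference, PBE0-D3(BJ)/def2-SVP//B3LYP-D3(BJ)/def2-SVP moves the barrier, counted from the separated molecules, by no more than 0.2 kcal/mol, in electronic energy in the gas phase: the two values count as about the same.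

I keep that functional and change the basis set. Here I find a barrier that comes to 14.4 kcal/mol in electronic energy above the separated molecules at PBE0-D3(BJ)/def2-TZVP//B3LYP-D3(BJ)/def2-SVP in the gas phase. The two sides of the step are separated by a reaction energy of -79.7 kcal/mol in electronic energy between the separate, relaxed molecules of the two sides at PBE0-D3(BJ)/def2-TZVP//B3LYP-D3(BJ)/def2-SVP in the gas phase. Again I go back to my starting point. With B3LYP-D3(BJ)/def2-SVP as the reference, PBE0-D3(BJ)/def2-TZVP//B3LYP-D3(BJ)/def2-SVP gives a barrier, counted from the separated molecules, that is 2.9 kcal/mol higher, in electronic energy in the gas phase.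

One more move remains. I keep that basis set and change the functional. On the same geometries, the saddle point stands at a barrier that comes to 17.2 kcal/mol in electronic energy above the separated molecules at ωB97M-V/def2-TZVP//B3LYP-D3(BJ)/def2-SVP in the gas phase. For the step as a whole, I write down a reaction energy of -76.4 kcal/mol in electronic energy between the separate, relaxed molecules of the two sides at ωB97M-V/def2-TZVP//B3LYP-D3(BJ)/def2-SVP in the gas phase. I make the same check one last time. With B3LYP-D3(BJ)/def2-SVP as the reference, ωB97M-V/def2-TZVP//B3LYP-D3(BJ)/def2-SVP gives a barrier, counted from the separated molecules, that is 5.7 kcal/mol higher, in electronic energy in the gas phase.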